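Which bonds have to be made and broken in `O=[C:6]1[C@@H]2C[CH2:7][N:2]2[CH2:9]1>>O=[CH:6][C@@H]1C[CH:7]=[N+:2]1[CH2-:9]`? C6-H7 has to form, while C6-C9 and C7-H7 have to break, in the same step. By its class are meant the steps of two public data sets, computed anew, that share its pattern of bonds formed, broken and changed in order between the same elements.

Now look at the left side with me. What is the reactant? It is a neutral bicycle: two four-membered rings share one bond, the bond between N2 and an unlabelled ring-fusion carbon. One ring runs through N2, C9, C6 and the fusion carbon; the other runs through N2, C7, an unlabelled methylene group and the fusion carbon. What sits at the reacting atoms? C6 is a ketone carbon: it bears the oxygen and is bonded to C9 and to the fusion carbon. C9 is a methylene group between C6 and N2. C7 is a methylene group too, bonded to N2 and to the unlabelled methylene group, and H7 is one of its two hydrogens. N2 is an amine nitrogen with three bonds to carbon and no hydrogen.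

What does the break of C6-C9 do? It opens the ring that holds the ketone carbon, and C9 stays bonded to N2 alone, by a bond drawn single on both sides.

What is new on the right? C6 now bears the former H7 and the oxygen, an aldehyde group on the fusion carbon. N2-C7 rises to a double bond in the one remaining four-membered ring, and C7 keeps one hydrogen. N2 carries a formal plus charge, and C9, a methylene end, carries a formal minus charge. At the saddle point the reacting atoms C6, H7, C7, N2 and C9 form a ring of five atoms.

Electronic energies in the gas phase, barriers from the minimum at the reactant end of the path; both levels on geometries from B3LYP-D3(BJ)/def2-SVP. The barrier of this step: 60.7 kcal/mol at M06-2X/def2-TZVP; 61.7 kcal/mol at ωB97M-V/def2-TZVP; the move, +1.0 kcal/mol. The 79 steps of its class computed alike show +0.4 kcal/mol in the median for that change, eight of ten between -0.1 kcal/mol and +0.8 kcal/mol: this step lies over the upper end of that span. A small median move, +0.4 kcal/mol: what counts on a next step of this class computed alike is the allowance, 0.5 kcal/mol around the barrier at M06-2X/def2-TZVP with the median added: it held in eight of ten or more of these steps. On this step itself 60.7 kcal/mol with the median added gives 61.1 kcal/mol, 0.6 kcal/mol from the 61.7 kcal/mol at ωB97M-V/def2-TZVP: outside that allowance; taken as it is, the barrier at M06-2X/def2-TZVP misses that at ωB97M-V/def2-TZVP by 1.0 kcal/mol; this step is itself among the 79 steps counted.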